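Which bonds are made and broken in the step `C[Si](C)(C)C/C=[C:3]1\[CH2:4][C:6](=O)[O:7]1>>C[Si](C)(C)CC=[C:3]=[O:7].O=[C:6]=[CH2:4]`, and what is each molecule on its two sides?

Two bonds break, C4-C3 and C6-O7, and no pair of atoms that is unbonded in the reactant becomes bonded in the products. The step drawn here, read from left to right, is a [2+2] cycloreversion of a 4-alkylidene beta-lactone to two ketenes.

The reactant `C[Si](C)(C)C/C=[C:3]1\[CH2:4][C:6](=O)[O:7]1` is a lactone with a four-membered ring of three carbons and one oxygen. Its ring runs from C3 to C4, from C4 to C6, from C6 to O7 and from O7 back to C3. C3 carries an exocyclic double bond to a carbon that bears a trimethylsilylmethyl group, C4 is a methylene carbon, and C6 is the carbonyl carbon of the lactone. The loss of C4-C3 and C6-O7 divides the ring into two pairs of atoms, C3 with O7 and C4 with C6. O7-C3 rises to a double bond. C4-C6 rises to a double bond. The pair C3 and O7 ends in `C[Si](C)(C)CC=[C:3]=[O:7]`, a ketene with C3 as its central carbon and the trimethylsilylmethyl group on its terminal carbon. The pair C4 and C6 ends in `[CH2:4]=[C:6]=O`, the unsubstituted ketene, with C4 as its methylene end and C6 as its central carbon.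

A single level serves throughout, B3LYP-D3(BJ)/def2-SVP in the gas phase, for geometries and harmonic frequencies too; throughout this class one molecule becomes two; each reaction energy is the difference between the separate, relaxed molecules of the two sides: what the product side has, less what the reactant side has; 298.15 K, every species an ideal gas at 1 atm. A correction of -17.7 kcal/mol leads from this step's reaction energy of 30.1 kcal/mol in electronic energy to 12.4 kcal/mol in free energy. -14.0 kcal/mol is the entropy term by itself: splitting one molecule into two trades vibration for translation and rotation; the remaining -3.7 kcal/mol of the correction comes from zero-point energy and thermal enthalpy. Over 8,144 computed steps of every class in which one molecule becomes two (up to 24 non-hydrogen atoms), -15.1 kcal/mol is the median correction, and from -17.1 kcal/mol to -13.3 kcal/mol lie four in five; without a class to go by, the estimate is the electronic reaction energy less 15.1 kcal/mol, give or take 2.0 kcal/mol. That margin comes from the steps counted, most of which lose a small molecule, and does not hold for every class: many steps that split a molecule take off about 18 kcal/mol. In this one class 54 steps are counted: median correction -17.2 kcal/mol, four fifths of them between -17.7 kcal/mol and -16.9 kcal/mol; this step's own correction lies at the lower end of that range. With the class known, take 17.2 kcal/mol off a further step's electronic reaction energy to get the one in free energy, with a margin of 0.5 kcal/mol, that range's farthest reach from its median; such a margin covers the correction alone and says nothing of how accurate either reaction energy is. The coarser rule, worked on this step, gives 15.0 kcal/mol where the calculation has 12.4 kcal/mol: 2.6 kcal/mol apart, outside the coarser rule's margin of 2.0 kcal/mol. By the class's median, 30.1 kcal/mol less 17.2 kcal/mol, the estimate for this step is 12.9 kcal/mol: a gap of 0.5 kcal/mol to the computed 12.4 kcal/mol, inside the class's margin of 0.5 kcal/mol; on this step the class's rule is the closer of the two.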